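The isopropoxy member is `[CH:6]#[N+:7][CH2-:1].CC(C)OC[C:9]#[CH:2]>>CC(C)OC[C:9]1=[CH:2][CH2:1][N:7]=[CH:6]1`, and the (methoxycarbonyl)methyl member is `[CH:6]#[N+:7][CH2-:1].COC(=O)CC[C:9]#[CH:2]>>COC(=O)CC[C:9]1=[CH:2][CH2:1][N:7]=[CH:6]1`. One class holds both reactions shown: taken from left to right as drawn, either one is a 1,3-dipolar cycloaddition of a nitrile ylide to an alkyne.

The left-hand side of both members holds the same nitrile ylide, `[CH:6]#[N+:7][CH2-:1]`: C6 is triply bonded to N7, which carries the positive formal charge, and N7 is singly bonded to C1, the methylene end with the negative formal charge. Beside the ylide stands a terminal alkyne, with C9-C2 as its triple bond, a hydrogen on C2 and the substituent on C9. The right-hand side of each member is a single neutral molecule with a five-membered ring of C1, C2, C9, C6 and N7. Its new bonds are C6-C9 and C1-C2. C9-C2 is a double bond there, the ylide's carbon-nitrogen triple bond is drawn double, and the two formal charges are gone. The changed group hangs on a methylene carbon attached to C9. In the isopropoxy member, that carbon bears the isopropoxy group through its oxygen; in the (methoxycarbonyl)methyl member, it bears the (methoxycarbonyl)methyl group through a carbon. On both sides of each reaction, this methylene carbon stands between the changed group and C9.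

Lower means more negative or less positive, and a lower member is named only where the two differ by more than 1.0 kcal/mol; one definition serves both members: right-hand side less left-hand side, taken between the separate, relaxed molecules of the two sides; the structures of reactants and products were optimised once, at B3LYP-D3(BJ)/def2-SVP, and their harmonic frequencies come from that level too; the reaction energies compared come from the single level B3LYP-D3(BJ)/def2-SVP, for the gas phase; in the zero-point-corrected energy each molecule's electronic energy is raised by the zero-point energy of its harmonic vibrations. The reaction energies in electronic energy are -93.9 kcal/mol (the isopropoxy member) and -92.6 kcal/mol (the (methoxycarbonyl)methyl member); the difference comes to 1.3 kcal/mol, and the lower value belongs to the isopropoxy member. The isopropoxy member has a reaction energy of -87.5 kcal/mol in the zero-point-corrected energy, the (methoxycarbonyl)methyl member one of -86.0 kcal/mol, so that the isopropoxy member lies 1.5 kcal/mol lower. Run the (methoxycarbonyl)methyl member's reaction forwards and the isopropoxy member's backwards, on paper: the energy of that exchange is the (methoxycarbonyl)methyl member's reaction energy less the isopropoxy member's. From electronic energy to the zero-point-corrected energy, +6.4 kcal/mol is the shift of the isopropoxy member's reaction energy and +6.6 kcal/mol that of the (methoxycarbonyl)methyl member's: the difference goes from +1.3 kcal/mol to +1.5 kcal/mol, a change of 0.2 kcal/mol. In this class, where 175 pairs of 187 reactions are counted, one reaction energy shifts by 5.7 kcal/mol and a pair's difference by 0.1 kcal/mol (median sizes); in eight pairs out of ten the difference changes by 0.7 kcal/mol at most; a lower member can be named in electronic energy in 99 pairs: in the zero-point-corrected energy the same member is lower in 93, the other in none, and the call is too close in 6; this pair was itself counted. If a further pair from the class is to be judged, the difference in the zero-point-corrected energy can be put equal to the one in electronic energy, a rule that is off by 0.7 kcal/mol or less eight times out of ten; the ranking is kept in 93 of 99 ranked pairs; for a single reaction energy the median shift is 5.7 kcal/mol, two times the difference's 0.1 kcal/mol or more; the counts compare one setting with the other and give no verdict on the harmonic treatment. In this pair the difference changes by 0.2 kcal/mol, within the rule's 0.7 kcal/mol; and the isopropoxy member keeps the lower reaction energy from electronic energy to the zero-point-corrected energy.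

How often such an estimate holds was counted on some computed cases of the class; for further cases it may hold less often.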